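Which way round does the triple bond of the methoxy alkyne add across the carbon, nitrogen and oxygen of its partner, and what does the calculation say about each orientation?

Let us begin with what both orientations share. The starting pair is the same: `CC/[CH:2]=[N+:1](/C)[O-:3]` and `CO[C:8]#[C:7]C`. In the first molecule N1 carries a formal positive charge and O3 a formal negative charge, C2 holds an ethyl group and is double-bonded to N1, and N1 holds a methyl group. In the second molecule C8 holds the methoxy group, C7 holds a methyl group, and the two are joined by a triple bond. Whichever way the molecules meet, C2 and O3 are the atoms that take up new bonds, and each of them goes to one carbon of the triple bond. Two bonds form, the formal charges vanish, C2-N1 drops to a single bond, the triple bond ends as a double bond in the ring, and a ring of five atoms closes.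

The fork lies in which carbon goes where. One path is drawn as `CC/[CH:2]=[N+:1](/C)[O-:3].CO[C:8]#[C:7]C>>CC[C@H:2]1[N:1](C)[O:3][C:8](OC)=[C:7]1C`: C2-C7 forms, O3-C8 forms, and the methoxy-bearing carbon ends up at oxygen in `CC[C@@H]1C(C)=C(OC)ON1C`. The other is drawn as `CC/[CH:2]=[N+:1](/C)[O-:3].CO[C:8]#[C:7]C>>CC[C@H:2]1[N:1](C)[O:3][C:7](C)=[C:8]1OC`: here C2-C8 forms, O3-C7 forms, and the methoxy-bearing carbon ends up at carbon in `CC[C@@H]1C(OC)=C(C)ON1C`. Those are the names I will use: the methoxy-bearing carbon at oxygen path and the methoxy-bearing carbon at carbon path.

Several questions stand open. How far have the new bonds come at each transition state? How high is each barrier? And what differs between the two orientations at those transition states?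

Start with the bonds. The bond orders are of Wiberg's kind, in the IAO basis and the charges are IAO charges, at B3LYP-D3(BJ)/def2-SVP. Take the orientation that pairs C2 with C7: the optimised structure has C2-C7 at 2.19 Å and O3-C8 at 2.29 Å at the transition state of the methoxy-bearing carbon at oxygen path. The rival orientation shows C2-C8 at 2.14 Å and O3-C7 at 2.28 Å at the transition state of the methoxy-bearing carbon at carbon path. Where along the paths do these structures stand? The transition state is early in both paths.

Now the heights. The setting, unless another is named: electronic energy, ωB97M-V/def2-TZVP//B3LYP-D3(BJ)/def2-SVP, the gas phase, with a barrier measured from the separated molecules. How high are the two barriers? The barrier in electronic energy above the separated molecules at ωB97M-V/def2-TZVP//B3LYP-D3(BJ)/def2-SVP in the gas phase on the methoxy-bearing carbon at carbon path, 14.3 kcal/mol, and that on the methoxy-bearing carbon at oxygen path, 13.8 kcal/mol, are about the same. And how wide is the gap between them? The barrier in electronic energy above the separated molecules at ωB97M-V/def2-TZVP//B3LYP-D3(BJ)/def2-SVP in the gas phase of the methoxy-bearing carbon at oxygen path and that of the methoxy-bearing carbon at carbon path lie 0.5 kcal/mol apart, which counts as about the same. The methoxy-bearing carbon at oxygen path and the methoxy-bearing carbon at carbon path lie too close to name a winner.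

Each path also ends on its own ring, and the two rings differ in where the methoxy group stands. The reaction energy in electronic energy between the separate, relaxed molecules of the two sides at ωB97M-V/def2-TZVP//B3LYP-D3(BJ)/def2-SVP in the gas phase on the methoxy-bearing carbon at oxygen path, -58.7 kcal/mol, is lower than that on the methoxy-bearing carbon at carbon path, -54.3 kcal/mol.

Next come the charges, atom by atom, beginning with C2, the atom that bonds to carbon in both orientations. The charge on C2 at the transition state of the methoxy-bearing carbon at carbon path, -0.03 e, and that at the transition state of the methoxy-bearing carbon at oxygen path, -0.01 e, are about the same. For O3, the atom drawn with the negative charge at the start, the charge on O3 at the transition state of the methoxy-bearing carbon at oxygen path, -0.50 e, is more negative than that at the transition state of the methoxy-bearing carbon at carbon path, -0.45 e. The two carbons of the triple bond take different partners in the two orientations. The orientation that pairs C2 with C7 carries -0.17 e on C7 at the transition state of the methoxy-bearing carbon at oxygen path and 0.16 e on C8. The rival orientation carries 0.06 e on C8 at the transition state of the methoxy-bearing carbon at carbon path and -0.09 e on C7.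

One question is left: how far does the gap hang on the method used? The barrier in electronic energy above the separated molecules at B3LYP-D3(BJ)/def2-SVP in the gas phase on the methoxy-bearing carbon at carbon path, 9.6 kcal/mol, is higher than that on the methoxy-bearing carbon at oxygen path, 8.5 kcal/mol.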